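In `COC(=O)[CH:7]=[N+:3]=[N-:5].Clc1ccc(C[C:1]#[CH:2])cc1>>COC(=O)[C@H:7]1[N:3]=[N:5][CH:2]=[C:1]1Cc1ccc(Cl)cc1` you have two bonds to make, C7-C1 and N5-C2. No bond has to break outright, yet C7-N3 drops to a single bond, and the triple bond C1-C2 drops to a double bond.

Which end meets which end? Look at the labels. C7 carries the ester group and a hydrogen, and N5 is the terminal nitrogen, with the formal negative charge. C1 is the alkyne carbon that carries the methylene group and the chlorophenyl ring, and C2 is the terminal alkyne carbon with its hydrogen. C7 is joined to C1 and N5 to C2, so a ring of five atoms closes: C7, N3, N5, C2, C1. The step drawn here, read from left to right, is a 1,3-dipolar cycloaddition of a diazo compound to an alkyne.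

The saddle point and the minima on both sides were optimised at B3LYP-D3(BJ)/def2-SVP. At that saddle point the reacting atoms form a ring of five atoms, and the carbonyl group on C7 is s-trans. Every other level here is a single point on those geometries. So how high is the barrier, and how far does the number differ from level to level?

The setting, unless another is named: electronic energy, B3LYP-D3(BJ)/def2-SVP, the gas phase, with a barrier measured from the separated molecules. The geometry's own level returns a barrier of 12.8 kcal/mol in electronic energy above the separated molecules at B3LYP-D3(BJ)/def2-SVP in the gas phase. What do you get on the same basis set once the dispersion term is gone? The calculation has a barrier of 24.2 kcal/mol in electronic energy above the separated molecules at B3LYP/def2-SVP//B3LYP-D3(BJ)/def2-SVP in the gas phase. Now change functional and basis set at once, and on the same geometries you get a barrier of 20.1 kcal/mol in electronic energy above the separated molecules at M06-2X/def2-TZVP//B3LYP-D3(BJ)/def2-SVP in the gas phase. Another functional on that basis set brings a barrier of 17.7 kcal/mol in electronic energy above the separated molecules at ωB97M-V/def2-TZVP//B3LYP-D3(BJ)/def2-SVP in the gas phase.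

Where does the product lie against the reactants? Take the levels in the same order. You start from a -49.2 kcal/mol reaction energy in electronic energy between the separate, relaxed molecules of the two sides at B3LYP-D3(BJ)/def2-SVP in the gas phase. Next stands a -38.0 kcal/mol reaction energy in electronic energy between the separate, relaxed molecules of the two sides at B3LYP/def2-SVP//B3LYP-D3(BJ)/def2-SVP in the gas phase. Then comes a -44.1 kcal/mol reaction energy in electronic energy between the separate, relaxed molecules of the two sides at M06-2X/def2-TZVP//B3LYP-D3(BJ)/def2-SVP in the gas phase. The last entry is a -50.2 kcal/mol reaction energy in electronic energy between the separate, relaxed molecules of the two sides at ωB97M-V/def2-TZVP//B3LYP-D3(BJ)/def2-SVP in the gas phase.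

Back to the barrier: how far does each level stand from the geometry's own? Begin with the dispersion term: at B3LYP-D3(BJ)/def2-SVP, in electronic energy, the D3(BJ) dispersion term lowers the barrier, counted from the separated molecules, by 11.4 kcal/mol. Take the next level: from B3LYP-D3(BJ)/def2-SVP to M06-2X/def2-TZVP//B3LYP-D3(BJ)/def2-SVP the barrier, counted from the separated molecules, rises by 7.3 kcal/mol; both barriers are in electronic energy in the gas phase. And the final one: from B3LYP-D3(BJ)/def2-SVP to ωB97M-V/def2-TZVP//B3LYP-D3(BJ)/def2-SVP the barrier, counted from the separated molecules, rises by 4.9 kcal/mol; both barriers are in electronic energy in the gas phase.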